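Student: What barrier does this step have in two kinds of calculation, and what do I allow for on a next step of its class?

Tutor: Take the drawing as your starting point: `CO[C:2]([O:8][C@H:3](C(=O)C(F)(F)F)[CH:5]=[CH2:9])=[CH2:7]>>CO[C:2](=[O:8])[CH2:7][CH2:9]/[CH:5]=[CH:3]\C(=O)C(F)(F)F`.

The step drawn here, read from left to right, is a Claisen-type [3,3]-sigmatropic rearrangement of an allyl vinyl or allyl aryl ether, sulfide or amine.

Now read the groups at the reacting atoms. C3 is the stereocentre of the reactant, and it carries four different things: a hydrogen, the ether oxygen O8, a trifluoroacetyl group and a vinyl group made of C5 and C9. That vinyl group ends in the methylene C9, and C5 bears one hydrogen. O8 is also bonded to C2, which carries a methoxy group and a double bond to the methylene end C7. C2 thus holds two oxygens and no hydrogen. The chain C7, C2, O8, C3, C5, C9 runs through six atoms from one methylene end to the other. The trifluoroacetyl group stands outside the bond changes: its carbonyl carbon is attached to C3 in both structures, and the methoxy group stays on C2.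

Now the changes. The new bond C7-C9 forms between the two methylene ends, and O8-C3 breaks. C2-O8 rises to a double bond, C3-C5 rises to a double bond, C7-C2 drops to a single bond and C5-C9 drops to a single bond. At the saddle point the six reacting atoms form a ring, in a boat shape. The product is an open chain, and what is new in it is a methyl ester at C2, a link of two methylene groups, and a cis double bond in which C3 now bears one hydrogen and the trifluoroacetyl group.

Counted from the reactant at its lowest located minimum: electronic energies, gas phase, geometries from B3LYP-D3(BJ)/def2-SVP throughout.

Between B3LYP/def2-SVP and B3LYP-D3(BJ)/def2-SVP this step's barrier moves by -1.8 kcal/mol: from 21.1 kcal/mol to 19.3 kcal/mol.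

Over 2,091 steps of the class, computed alike, that change has a median of -3.3 kcal/mol; its middle eight tenths run from -5.2 kcal/mol to -1.6 kcal/mol: this step lies inside that span.

Add the class's median to a barrier at B3LYP/def2-SVP: in eight of ten or more of these steps the sum lay within 1.9 kcal/mol of the barrier at B3LYP-D3(BJ)/def2-SVP; on a next step of the class allow for as much.

On this step itself 21.1 kcal/mol with the median added gives 17.8 kcal/mol, 1.5 kcal/mol from the 19.3 kcal/mol at B3LYP-D3(BJ)/def2-SVP: within that allowance.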